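The question: which bonds change between the two molecules below, how high is the barrier of the step, and what is to be allowed for on a next step of its class? In `COC(=O)[C:8]#[N+:2][N-:4]C` a methyl ester group sits on C8 and a methyl group on N4, with N2 between them; N2 bears the formal positive charge and N4 the formal negative charge. In `N#C[C:3](C#N)=[CH2:6]` two cyano groups sit on C3, and C6 is a methylene end with two hydrogens. As drawn, the step reads `COC(=O)[C:8]#[N+:2][N-:4]C.N#C[C:3](C#N)=[CH2:6]>>COC(=O)[C:8]1=[N:2][N:4](C)[C:3](C#N)(C#N)[CH2:6]1`. As drawn, from left to right, this step is a 1,3-dipolar cycloaddition of a nitrile imine to an alkene.

The nitrile imine supplies a chain of three atoms, C8, N2 and N4: C8-N2 is drawn as a triple bond and N4-N2 as a single bond. The alkene supplies two atoms, C3 and C6, joined by a double bond. Each end of the chain meets one end of that double bond, and the product as drawn tells which pairs: C8 meets the methylene end C6, and N4 meets C3, the carbon with both cyano groups. Two bonds form, C8-C6 and N4-C3. C8-N2 drops to a double bond, and C6-C3 drops to a single bond. N4-N2 is drawn single on both sides. No hydrogen moves, and the ester, methyl and cyano groups stay on their atoms. At the saddle point the reacting atoms form a ring of five atoms. The product `COC(=O)[C:8]1=[N:2][N:4](C)[C:3](C#N)(C#N)[CH2:6]1` carries no formal charge, and the two new bonds close a five-membered ring in it: C8 now bears the ester group, C6 and a double bond to N2, while N4 bears its methyl group, N2 and C3.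

Counted from the complex of the two partners: electronic energies, gas phase, geometries from B3LYP-D3(BJ)/def2-SVP throughout. The two molecules first bind to a complex that lies 9.3 kcal/mol below them at B3LYP-D3(BJ)/def2-SVP; the saddle point lies above that complex and 8.0 kcal/mol below the separated molecules: hence the barriers here count from the complex. One caution: in a basis of this size each partner borrows the other's basis functions once the two are close, which lowers the complex and the transition state by a few kcal/mol against the separated molecules (basis-set superposition). The barrier of this step: 1.3 kcal/mol at B3LYP-D3(BJ)/def2-SVP; 3.7 kcal/mol at ωB97M-V/def2-TZVP; the move, +2.4 kcal/mol. Eight of ten of the 285 steps of its class computed alike show a move between +0.5 kcal/mol and +3.1 kcal/mol, with a median of +1.8 kcal/mol: this step lies inside that span. What to allow for on a next step of this class computed alike: 1.3 kcal/mol around the barrier at B3LYP-D3(BJ)/def2-SVP with the class's median added, as in eight of ten or more of these steps. On this step itself 1.3 kcal/mol with the median added gives 3.1 kcal/mol, 0.6 kcal/mol from the 3.7 kcal/mol at ωB97M-V/def2-TZVP: within that allowance; with nothing added the two barriers lie 2.4 kcal/mol apart; this step is one of the 285 steps counted.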